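What can be said from the drawing alone, `O=C1CC[N+:3](=[CH2:9])[N-:1]1.CCOC(=O)[C:2]#[CH:4]>>CCOC(=O)[C:2]1=[CH:4][N:1]2C(=O)CC[N:3]2[CH2:9]1`, before any energy is known? The forecaster reasoned that the terminal alkyne carbon C4 would be the electrophilic position and that the ester-bearing C2 would be the less electrophilic end. The step drawn here, read from left to right, is a 1,3-dipolar cycloaddition of an azomethine imine to an alkyne. Partner A is `[CH2:9]=[N+:3]1CCC(=O)[N-:1]1`, which bears N1, N3 and C9, and partner B is `[CH:4]#[C:2]C(=O)OCC`, which bears C2 and C4.

What does the drawing itself settle? Partner A is built on a five-membered ring that holds a carbonyl group. In that ring, N1 stands next to the carbonyl carbon and bears the negative formal charge. Its neighbour N3 bears the positive formal charge and carries the methylene carbon C9 by a double bond. In partner B, C2 carries the ester group and C4 is the terminal carbon of the triple bond. Going from left to right, C9-C2 forms and N1-C4 forms. C9-N3 drops to a single bond, and C2-C4 is drawn triple on the left and double on the right.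

What could one hope to say beyond that without a calculation? The forecaster inferred that the ester group would lower the alkyne orbitals. It reasoned that the interaction with the nitrogen end would then be the dominant one. N1-C4 should therefore be the more developed of the two new bonds at the transition state, and C9-C2 should remain the longer one. How high would the barrier be? The forecaster thought that the carbonyl beside N1 would temper its nucleophilicity somewhat. The ring should hold the dipole in a fixed and less ideal shape, and that should push the barrier upward. The activated alkyne should hold the barrier back. Where on the path would the saddle point lie? The forecaster argued that closing the ring from an alkyne would be strongly exothermic, so the transition state should come early with both forming bonds still long.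

Each of these claims needs its own test, and the saddle point itself comes first. The optimised structure has a single imaginary frequency of 373i cm-1. Of the stretching of the two forming bonds in the imaginary mode, C9-C2 makes up 61%.

How long is C9-C2 at that point? In the calculation, the path ends with a C9-C2 distance of 1.52 Å at the product end of the path, and the saddle point has a C9-C2 distance of 2.31 Å at the transition state. The forecast of 2.40 Å for C9-C2 proved 0.09 Å too long, which counts as a hit.

And the other new bond? The product side of the path holds an N1-C4 distance of 1.37 Å at the product end of the path, and the saddle point has an N1-C4 distance of 2.07 Å at the transition state. The forecast of 2.20 Å for N1-C4 proved 0.13 Å too long, which counts as a hit.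

Distances alone leave a question open: how far has the bonding come? By bond order is meant the Wiberg bond order in the IAO basis, by charge the IAO charge, at B3LYP-D3(BJ)/def2-SVP. The computed structure has a C9-C2 bond order of 0.26 at the transition state and an N1-C4 bond order of 0.36. C9-C2 has covered 26% of the way to its product bond order, and N1-C4 has covered 31% of the way to its product bond order. The two forming bonds have made 28% of their change in bond order on average. On the position of the saddle point along the path, the blind forecast that the transition state would be early holds: the saddle point is early.

What remains of the two bonds that lose order? The same structure carries a C9-N3 bond order of 1.45 at the transition state and a C2-C4 bond order of 2.43.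

Has charge moved between the partners by this point? Partner A has given up 0.13 e of charge at the transition state, and partner B has taken up 0.13 e of charge at the transition state. A single atom needs both ends of the comparison, and for C2 the calculation sets a charge of -0.09 e on C2 at the reactant end of the path beside a charge of -0.14 e on C2 at the transition state.

The remaining questions concern energy, and they need a convention: unless something else is named, an energy here is an electronic energy at M06-2X/def2-TZVP on geometries from B3LYP-D3(BJ)/def2-SVP in the gas phase and a barrier is counted from the separated molecules. What does it cost to bring each partner into its geometry at the saddle point? The electronic distortion energy of partner B at B3LYP-D3(BJ)/def2-SVP in the gas phase, 8.6 kcal/mol, is smaller than that of partner A, 9.8 kcal/mol. What do the two partners receive from each other in return? The calculation arrives at an electronic interaction energy of -17.9 kcal/mol between the two distorted partners at the transition state at B3LYP-D3(BJ)/def2-SVP in the gas phase.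

How much separates the two sides of the drawn step? The answer is a reaction energy of -65.0 kcal/mol at M06-2X/def2-TZVP//B3LYP-D3(BJ)/def2-SVP in the gas phase, in electronic energy, between the separate, relaxed molecules of the two sides.

That leaves the height of the climb itself, the number this whole inquiry has been waiting for. The calculation gives a 4.9 kcal/mol barrier at M06-2X/def2-TZVP//B3LYP-D3(BJ)/def2-SVP in the gas phase, in electronic energy, above the separated molecules. The blind forecast of 16.0 kcal/mol for the barrier in electronic energy above the separated molecules at M06-2X/def2-TZVP//B3LYP-D3(BJ)/def2-SVP in the gas phase proved 11.1 kcal/mol too high.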